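The step is drawn as `C=C[C:8]([CH:7]=[CH2:1])=[O:4].C/[CH:5]=[CH:3]/C>>C=C[C:8]1=[CH:7][CH2:1][C@@H:5](C)[C@H:3](C)[O:4]1`. Each of the alkene carbons C3 and C5 carries one methyl group. The ketone carbon C8 bears O4, the vinyl arm that runs through C7 to the methylene end C1, and a second vinyl group that stays intact in the product. The step drawn here, read from left to right, is a hetero-Diels-Alder reaction of a heterodiene with an alkene. C1-C5 and O4-C3 are the new bonds. C8-O4 drops to a single bond, C1-C7 drops to a single bond, and C5-C3 drops to a single bond, while C7-C8 rises to a double bond.

From the structures one would expect a poor electronic match between the enone unit and an alkene with only alkyl donation to offer. The forecaster reasoned that the methyl groups on C3 and C5 would obstruct both new bonds and that the barrier would stand above that of an all-carbon case. The forecaster reasoned that two sigma bonds in place of two pi bonds should release energy, but that the lost carbonyl pi bond would make the release smaller than in the all-carbon case. The forecaster expected some recovery from the ring enol ether and its conjugation with the vinyl group, and it expected the adjacent methyl groups to take a little back.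

For the energies, what follows is electronic energy at ωB97M-V/def2-TZVP on geometries from B3LYP-D3(BJ)/def2-SVP in the gas phase, with each barrier counted from the separated molecules, wherever nothing else is named. The calculation arrives at a 21.4 kcal/mol barrier at ωB97M-V/def2-TZVP//B3LYP-D3(BJ)/def2-SVP in the gas phase, in electronic energy, above the separated molecules. The blind forecast of 28.0 kcal/mol for the barrier in electronic energy above the separated molecules at ωB97M-V/def2-TZVP//B3LYP-D3(BJ)/def2-SVP in the gas phase was 6.6 kcal/mol too high.

That number depends on where the count begins. The separated molecules offer one zero, and the complex of the two partners at the reactant end of the path offers another. Counted from that complex, the same saddle point stands at a 26.0 kcal/mol barrier at ωB97M-V/def2-TZVP//B3LYP-D3(BJ)/def2-SVP in the gas phase, in electronic energy, above the complex of the two partners. The distance between the two zeros has a figure of its own. Counted from the complex of the two partners the barrier in electronic energy at B3LYP-D3(BJ)/def2-SVP in the gas phase is 6.1 kcal/mol higher than counted from the separated molecules. Keep basis-set superposition in mind: with a double-zeta basis, partners that sit close use each other's basis functions, so the complex and the saddle point both come out a few kcal/mol too low relative to the separated molecules.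

The next variable is the method applied to fixed structures. In a single view, keeping the structures of the saddle point and of the minima on both sides as B3LYP-D3(BJ)/def2-SVP gave them, the barrier in electronic energy above the separated molecules in the gas phase is 14.6 kcal/mol at B3LYP-D3(BJ)/def2-SVP, 23.0 kcal/mol at B3LYP/6-31G(d), 15.2 kcal/mol at PBE0-D3(BJ)/def2-TZVP, 22.3 kcal/mol at ωB97X-D/def2-TZVP and 21.4 kcal/mol at ωB97M-V/def2-TZVP. Taken one at a time, with B3LYP-D3(BJ)/def2-SVP as the reference, B3LYP/6-31G(d)//B3LYP-D3(BJ)/def2-SVP gives a barrier, counted from the separated molecules, that is 8.4 kcal/mol higher, in electronic energy in the gas phase. Likewise, with B3LYP-D3(BJ)/def2-SVP as the reference, ωB97X-D/def2-TZVP//B3LYP-D3(BJ)/def2-SVP gives a barrier, counted from the separated molecules, that is 7.7 kcal/mol higher, in electronic energy in the gas phase. For the remaining entry, with B3LYP-D3(BJ)/def2-SVP as the reference, PBE0-D3(BJ)/def2-TZVP//B3LYP-D3(BJ)/def2-SVP moves the barrier, counted from the separated molecules, by no more than 0.6 kcal/mol, in electronic energy in the gas phase: the two values count as about the same.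

Continuum media come last. The barrier, counted from the separated molecules, rises by 1.2 kcal/mol on the way from the gas phase into a conductor-like polarizable continuum model of acetonitrile, at B3LYP-D3(BJ)/def2-SVP, in electronic energy; the barrier, counted from the separated molecules, rises by 1.1 kcal/mol on the way from the gas phase into the SMD (solvation model based on density) continuum model of acetonitrile, at B3LYP-D3(BJ)/def2-SVP, in electronic energy. The barrier, counted from the separated molecules, moves by 0.7 kcal/mol on the way from the gas phase into a conductor-like polarizable continuum model of toluene, at B3LYP-D3(BJ)/def2-SVP, in electronic energy: the two values count as about the same. The barrier, counted from the separated molecules, rises by 1.2 kcal/mol on the way from the gas phase into the SMD (solvation model based on density) continuum model of toluene, at B3LYP-D3(BJ)/def2-SVP, in electronic energy.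

The step ends at the product. The calculation reaches a reaction energy of -33.9 kcal/mol at ωB97M-V/def2-TZVP//B3LYP-D3(BJ)/def2-SVP in the gas phase, in electronic energy, between the separate, relaxed molecules of the two sides. The blind forecast of -24.0 kcal/mol for the reaction energy in electronic energy between the separate, relaxed molecules of the two sides at ωB97M-V/def2-TZVP//B3LYP-D3(BJ)/def2-SVP in the gas phase was 9.9 kcal/mol too high. The path closes with a reaction energy of -28.6 kcal/mol at ωB97M-V/def2-TZVP//B3LYP-D3(BJ)/def2-SVP in the gas phase, in electronic energy, between the minima at the two ends of the path. The same minima show a reaction energy of -27.4 kcal/mol at B3LYP-D3(BJ)/def2-SVP in the gas phase, in electronic energy, between the minima at the two ends of the path.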